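Student: What happens to the atoms in `C1CC1[C:6]([CH2:5][CH2:1][CH:8]=[CH2:4])=[CH2:9]>>C1CC1[C:6](=[CH2:5])[CH2:9][CH2:4][CH:8]=[CH2:1]`, and how high is the barrier of this step?

Tutor: Begin with what the drawing offers. C6 carries the cyclopropyl group, a three-membered ring that stands on this carbon on both sides of the arrow, and none of its bonds is among those that change. C6 is also the inner carbon of an alkene whose methylene end is C9. Its other neighbour is C5, a saturated methylene, and C5 is joined to C1, a second saturated methylene. C1 is joined to C8, which bears one hydrogen and forms a terminal alkene with the methylene end C4. Read along the chain, the atoms run C9, C6, C5, C1, C8, C4, with a double bond at each outer position and the single bond C1-C5 in the middle.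

Now look at the product. C9 and C4 are bonded to each other, and C1 and C5 no longer are. Hence C4-C9 forms and C1-C5 breaks. The double bonds have moved as well. On one side, C5-C6 rises to a double bond and C6-C9 drops to a single bond. On the other side, C8-C1 rises to a double bond and C4-C8 drops to a single bond. All six bonds that change join carbon to carbon, and no bond to hydrogen is touched.

Without the labels, the two sides are the same molecule: the cyclopropyl group again stands on an alkene carbon, whose methylene end is now C5, and the terminal alkene now ends at C1. The step is a Cope rearrangement, and its product is its reactant with the labels exchanged.

At the saddle point the reacting atoms form a ring of six atoms, in a boat shape. That ring runs C9, C6, C5, C1, C8, C4 and back to C9, and the cyclopropyl group hangs on C6, outside it. How high that saddle point stands is the next question.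

Each number in a solvent rests on single points at the gas-phase geometries, in electronic energy at B3LYP-D3(BJ)/def2-SVP, and is set against the gas phase; the barrier is counted from the minimum at the reactant end of the path; up to 0.5 kcal/mol counts as about the same. For this boat saddle point the calculation gives a barrier of 38.5 kcal/mol in the gas phase. In the conductor-like model acetonitrile lowers the barrier by 0.4 kcal/mol and toluene lowers it by 0.2 kcal/mol: both count as about the same as in the gas phase. In SMD acetonitrile lowers the barrier by 0.5 kcal/mol and toluene lowers it by 0.2 kcal/mol: both count as about the same as in the gas phase. The conductor-like model and SMD lie within 0.5 kcal/mol of each other in the barrier, for each solvent. Charges are IAO charges. The labelled atoms are the carbons C1, C4, C5, C6, C8 and C9 of the diene chain as drawn: at them C4-C9 forms, C1-C5 breaks, C8-C1 and C5-C6 rise to double bonds, and C4-C8 and C6-C9 drop to single bonds. Signs aside, the labelled atoms bear about as much charge at the transition state as at the reactant end of the path. Take 100 steps computed alike whose labelled atoms bear about as much charge, signs aside, at the transition state: acetonitrile in the conductor-like model lowers the barrier in 54 of them, leaves it about the same in 33 and raises it in 13; this step is among the 33 with about the same barrier; in SMD acetonitrile leaves this step's barrier about the same.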